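All the forecaster saw was the drawing of the reaction, the bonds that change, the level and the medium; no number of the calculation was within its view. The reaction as drawn is `[CH2:5]=[NH+:7][CH2-:2].Fc1cccc(C[C:4]#[CH:8])c1>>Fc1cccc(C[C:4]2=[CH:8][CH2:5][NH:7][CH2:2]2)c1`. As drawn, from left to right, this step is a 1,3-dipolar cycloaddition of an azomethine ylide to an alkyne. Partner A is `[CH2:5]=[NH+:7][CH2-:2]`, which bears C2, C5 and N7, and partner B is `[CH:8]#[C:4]Cc1cccc(F)c1`, which bears C4 and C8.

Partner A is a chain of three atoms, C5, N7 and C2, with a formal positive charge on N7 and a formal negative charge on C2. In partner B, C8 is the terminal carbon of the triple bond and bears only hydrogen, while C4 bears a methylene group joined to a fluorinated benzene ring. Two bonds form, C5-C8 and C2-C4, and the product contains a five-membered ring. C5-N7 drops to a single bond, and C8-C4 drops to a double bond.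

The forecaster reasoned that the two end carbons of the ylide would be equivalent, so that all the asymmetry would come from the alkyne. The end approaching C8 should meet nothing in its way, whereas the end approaching C4 should have to slide past the benzylic arm. The forecaster expected C5-C8 to be the tighter contact at the transition state, and both contacts should stay long. The forecaster reasoned that an unstabilised ylide would build two strong bonds at the cost of only one bond of the alkyne. The step should therefore be strongly exothermic, and the transition state should come early. The electronic barrier should be small. The forecaster argued that locking the partners into a compact cyclic arrangement would cost rotational and translational freedom, and that this loss should raise the free-energy barrier above the electronic one.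

The calculation locates a saddle point with a single imaginary frequency of 305i cm-1. The path has a single stage. C5-C8 makes up 49% of the stretching of the two forming bonds in the imaginary mode, and C2-C4 makes up 51% of the stretching of the two forming bonds in the imaginary mode. The optimised structure has C5-C8 at 2.51 Å at the transition state. The forecast of 2.22 Å for C5-C8 was 0.29 Å too short. For the second new bond, the same structure has C2-C4 at 2.50 Å. The forecast of 2.38 Å for C2-C4 was 0.12 Å too short, which counts as a hit. The finished ring has C5-C8 at 1.51 Å at the product end of the path and C2-C4 at 1.52 Å.

How far have these bonds come at the saddle point? Bond orders are Wiberg bond orders in the IAO basis and charges are IAO charges, at B3LYP-D3(BJ)/def2-SVP. The structure carries a bond order of 0.21 for C5-C8 at the transition state and a bond order of 0.20 for C2-C4. The two forming bonds have made 20% of their change in bond order on average. The blind forecast that the transition state would be early holds: the transition state is early. The ends of the ylide begin with C5 with a charge of -0.37 e at the reactant end of the path and C2 with a charge of -0.40 e. At the saddle point they carry C5 with a charge of -0.30 e at the transition state and C2 with a charge of -0.31 e. Across the frontier orbitals of the two partners, the gap from the HOMO of partner A to the LUMO of partner B at B3LYP-D3(BJ)/def2-SVP, 3.8 eV, is smaller than the gap from the HOMO of partner B to the LUMO of partner A at B3LYP-D3(BJ)/def2-SVP, 6.9 eV.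

Energies come next. Here the level is ωB97M-V/def2-TZVP//B3LYP-D3(BJ)/def2-SVP in the gas phase, energies are told in free energy (harmonic, 1 atm) and a barrier is measured from the complex of the two partners, save where something else is named. For the step as a whole, the calculation arrives at a reaction energy that comes to -74.2 kcal/mol in free energy (harmonic, 1 atm) between the minima at the two ends of the path at ωB97M-V/def2-TZVP//B3LYP-D3(BJ)/def2-SVP in the gas phase. A continuum treatment of the medium enters as follows: going from the gas phase to the SMD (solvation model based on density) continuum model of acetonitrile at B3LYP-D3(BJ)/def2-SVP, in electronic energy, moves the barrier, counted from the complex of the two partners, by 0.5 kcal/mol: the two values count as about the same. Level after level on the same structures (the saddle point and the minima on both sides, from B3LYP-D3(BJ)/def2-SVP), the barrier in free energy (harmonic, 1 atm) above the complex of the two partners in the gas phase reads 9.2 kcal/mol at B3LYP-D3(BJ)/def2-SVP, 9.3 kcal/mol at B3LYP/6-31G(d), 7.7 kcal/mol at PBE0-D3(BJ)/def2-SVP, 10.4 kcal/mol at ωB97X-D/6-311+G(d,p) and 9.5 kcal/mol at ωB97M-V/def2-TZVP. The blind forecast of 12.0 kcal/mol for the barrier in free energy (harmonic, 1 atm) above the complex of the two partners at ωB97M-V/def2-TZVP//B3LYP-D3(BJ)/def2-SVP in the gas phase was 2.5 kcal/mol too high.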